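Which bonds change in this step, and how far does its computed barrier shift?

Look at what sits on the reacting atoms in the drawing: `c1cc[c:3]([O:8]/[CH:4]=[N:7]/c2ccoc2)cc1>>c1cc[c:3]([N:7](c2ccoc2)[CH:4]=[O:8])cc1`. As drawn, from left to right, this step is a Chapman rearrangement.

On the left, C3 is a ring carbon of a phenyl group, and its one bond outside that ring goes to O8. O8 links C3 to C4, a carbon with one hydrogen, and C4 is double-bonded to N7. N7 bears a five-membered furan ring, attached through a ring carbon that has no bond to the ring oxygen. The molecule on the right is a formamide: N7 carries three groups, namely the phenyl group through C3, the furan ring, and the formyl group made up of C4 and O8. Between the two drawings, C3-N7 forms and C3-O8 breaks. O8-C4 rises to a double bond, and C4-N7 drops to a single bond. O8 and N7 both stand on C4, so C3 passes between two atoms joined through that one carbon.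

The zero of every barrier is the reactant at its lowest located minimum; one level serves throughout, B3LYP-D3(BJ)/def2-SVP, and the energies are electronic; every structure stays as optimised in the gas phase; a solvent model changes the energy alone. For this step a barrier of 45.4 kcal/mol in the gas phase stands beside one of 44.4 kcal/mol in a conductor-like polarizable continuum model of toluene, a shift of -1.0 kcal/mol with the change of medium. In the class as counted, 151 steps, the median of the shifts is -1.1 kcal/mol, and -1.9 kcal/mol to -0.6 kcal/mol is the span of eight in ten; this step is one of the counted; it lies within that span. Where a further step of this class comes in, the estimate of the barrier in the conductor-like model of toluene is the value in the gas phase less 1.1 kcal/mol, in most cases within 0.8 kcal/mol, the span's greatest distance from the median; the margin is on the shift alone, not on how true the continuum model is; at 0.8 kcal/mol the margin is over half of the median's 1.1 kcal/mol: the rule says which way the barrier shifts rather than how far. Worked through for this step, 45.4 kcal/mol less 1.1 kcal/mol equals 44.3 kcal/mol; in the conductor-like model of toluene the calculation finds 44.4 kcal/mol, and that leaves 0.1 kcal/mol, inside the margin; without the 1.1 kcal/mol of the rule the gap is 1.0 kcal/mol.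

How often such an estimate holds was counted on some computed cases of the class; for further cases it may hold less often.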